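The labels mark the reacting atoms in the reaction as drawn: `C1(N(C)CCc2ccc(OCCC[N:8]3C[C@@H](CC3)O)cc12)=O.O=C(NC)[CH2:2][Cl:9]>>CNC(=O)[CH2:2][N@@+:8]1(CCCOc2ccc3c(c2)C(=O)N(C)CC3)CC[C@@H](O)C1.[Cl-:9]`. N8 is a neutral tertiary amine nitrogen with three carbon neighbours: two ring carbons and the end of a three-carbon chain that runs through an oxygen atom to a benzene ring. The hydroxyl-bearing ring of the substrate has five atoms. On the short side of that ring, one methylene carbon separates N8 from the carbon that bears the hydroxyl group. C2 is a methylene carbon with two heavy neighbours: Cl9 and the carbonyl carbon of the methylamide group.

The drawing shows a displacement of halide from an alkyl halide by a tertiary amine.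

Two bonds change: N8-C2 forms and C2-Cl9 breaks. The hydroxyl group and both carbonyl groups keep all their bonds in the drawn reaction. In the product, N8 carries a formal positive charge and four different carbon substituents, and Cl9 is a chloride ion.

The charges and the Wiberg bond orders are those of GFN2-xTB. What separates the two drawn sides at the saddle point? How long are the two bonds there, and what bond orders do they have? For comparison, the computation finds C2-Cl9 measuring 1.79 Å in the path's first minimum and an N8-C2 distance of 1.53 Å at the path's end. The saddle point shows lengths of 2.00 Å for N8-C2 and 2.37 Å for C2-Cl9 in the transition structure. The same structure has N8-C2 with a bond order of 0.40 and C2-Cl9 with a bond order of 0.44.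

How are the three reacting atoms arranged in that structure? The optimised geometry has N8-C2-Cl9 at 173° in the transition structure.

Which partner gives electrons, and which receives them? Between the two molecules, the substrate has given up charge at the saddle point, and the chloroacetamide has taken up charge at the saddle point.

How high, then, is this saddle point? One convention covers the energy below: gas-phase electronic energy is meant, measured from the partners' complex, where nothing else is named.

OrbMol v2 (a neural network potential) gave both energies and geometries.

For this step the calculation arrives at a 27.9 kcal/mol barrier. The barrier comes from one initial conformer. The potential approximates ωB97M-V in def2-TZVPD.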